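`O=c1o[cH:5][cH:9][cH:8][c:1]1C(F)(F)F.C[C:4]#[CH:2]>>C[C:4]1=[CH:2][C@@:1]2(C(F)(F)F)C(=O)O[C@@H:5]1[CH:9]=[CH:8]2`

`CO[c:1]1c(=O)o[cH:5][cH:9][cH:8]1.C[C:4]#[CH:2]>>CO[C@@:1]12C(=O)O[C@@H:5]([CH:9]=[CH:8]1)[C:4](C)=[CH:2]2`

Read from left to right, both reactions drawn here are of one class: each is a Diels-Alder reaction of a 2-pyrone with an alkyne.

Both reactions share the alkyne, propyne, and the skeleton of the pyrone. In the alkyne, C4 carries the methyl group and C2 carries a hydrogen. The pyrone is a six-membered ring of one oxygen and five carbons: the ring oxygen is bonded to C5 and to the carbonyl carbon, and the ring runs on from C5 through C9 and C8 to C1, which closes it at the carbonyl carbon. In the trifluoromethyl member and the methoxy member alike, two bonds form, C1-C2 and C5-C4, and none breaks. C2-C4 drops from a triple to a double bond, C1-C8 and C9-C5 drop to single bonds, and C8-C9 rises to a double bond. The one change lies on C1: the trifluoromethyl member has a trifluoromethyl group there, and the methoxy member has a methoxy group, bonded through its oxygen. The group stands directly on this reacting atom, which is also bonded to the carbonyl carbon. Each product is bicyclic: C1 and C5 are bridgeheads linked by three two-atom bridges, namely the ester unit, C8-C9 and C2-C4, with the methyl group on C4 and the varied group on C1.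

No structure is optimised anew in the solvent model: the geometries are the gas-phase ones; for either member a barrier is the height above the separated molecules; gaps of 1.0 kcal/mol or less are left uncalled; the numbers compared are electronic energies at B3LYP-D3(BJ)/def2-SVP.

In the gas phase one finds a barrier of 19.3 kcal/mol for the trifluoromethyl member and of 19.2 kcal/mol for the methoxy member: 0.1 kcal/mol apart, and so too close to call.

In a conductor-like polarizable continuum model of acetonitrile, the trifluoromethyl member has a barrier of 20.9 kcal/mol and the methoxy member one of 22.8 kcal/mol; the trifluoromethyl member's is the lower by 1.9 kcal/mol.

The change from the gas phase to the conductor-like model of acetonitrile moves the trifluoromethyl member's barrier by +1.6 kcal/mol and the methoxy member's by +3.6 kcal/mol; the gap between the two, counted as the methoxy member's barrier less the trifluoromethyl member's, changes from -0.1 kcal/mol to +1.9 kcal/mol, by 2.0 kcal/mol.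

Over 533 counted pairs, made of 315 reactions of this class, 1.2 kcal/mol is the median size of a barrier's move and 0.5 kcal/mol that of a gap's; eight of ten gaps move by 0.9 kcal/mol or less; of the 344 pairs whose gap is called in the gas phase, the order is kept in the conductor-like model of acetonitrile by 308, turned round by none and too close to call for 36; this pair is among those counted.

For a further pair of this class, what the gap is in the gas phase serves as the estimate in the conductor-like model of acetonitrile, and 0.9 kcal/mol is what eight of ten keep within; a single barrier is another matter: its median move, 1.2 kcal/mol, is at least twice the gap's, 0.5 kcal/mol; what is counted is how the change of medium carries through a pair, not the error of the continuum model.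

Worked on this pair: a move of 2.0 kcal/mol, beyond the 0.9 kcal/mol that eight of ten keep; in the gas phase the two are too close to call; in the conductor-like model of acetonitrile the trifluoromethyl member has the lower barrier.

How often such an estimate holds was counted on some computed cases of the class; for further cases it may hold less often.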